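`C[Se@@:2](=[O:1])[CH2:3][CH2:8]c1ccc(Br)cc1`

Exam question: which bonds change in this step, and what margin does its barrier give for a further step of its class? Se2 carries a methyl group, the oxygen O1 and the methylene carbon C3, and the neighbouring carbon C8 carries H8, a second hydrogen and a benzene ring with bromine para to the chain, as drawn in `C[Se@@:2](=[O:1])[CH2:3][CH2:8]c1ccc(Br)cc1>>C[Se:2][OH:1].Brc1ccc([CH:8]=[CH2:3])cc1`. As drawn, from left to right, this step is a selenoxide syn elimination. The reactant is a methyl selenoxide whose second carbon substituent on selenium is the two-carbon chain ending at the ring. H8 passes from C8 to O1: H8-O1 forms and H8-C8 breaks. C3-Se2 breaks in the same step, and C8-C3 rises to a double bond. Two products result. One is a small molecule in which Se2 bears the methyl group and O1, and O1 bears the former H8; Se2 and O1 are drawn with a double bond in the reactant and a single bond here. The other is a styrene, with C3 as its terminal methylene carbon and C8 as the vinyl carbon on the ring. Se2 is drawn with a defined configuration in the reactant and with none in the product. Every barrier here is an electronic energy at B3LYP-D3(BJ)/def2-SVP; every barrier is taken from the reactant at its lowest located minimum; the structures are the gas-phase ones throughout, and a solvent model is laid on them in single-point calculations. This step's barrier is 18.4 kcal/mol in the gas phase and 19.6 kcal/mol in a conductor-like polarizable continuum model of acetonitrile, and the shift is +1.2 kcal/mol. In the class as counted, 134 steps, the shift of the barrier has +2.1 kcal/mol as its median and +0.8 kcal/mol to +3.0 kcal/mol as the span of eight in ten; this step, itself counted, lies within that span. If a further step of this class is in question, to get the barrier in the conductor-like model of acetonitrile, add 2.1 kcal/mol to the one in the gas phase; the margin on that is 1.3 kcal/mol, the farthest that the span runs from its median; such a margin leaves the continuum model's own error aside; at 1.3 kcal/mol the margin is over half of the median's 2.1 kcal/mol: the rule says which way the barrier shifts rather than how far. Carried out on this step, the rule gives 18.4 kcal/mol plus 2.1 kcal/mol, that is 20.5 kcal/mol, and the calculation in the conductor-like model of acetonitrile has 19.6 kcal/mol, a distance of 0.9 kcal/mol, inside the margin; the barrier in the gas phase, left as it is, lies 1.2 kcal/mol from the value computed in the conductor-like model of acetonitrile.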